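The question is which bonds change in the step `C=CC[N+:1](=[CH2:7])[O-:8].O=[N+]([O-])[CH:6]=[CH2:5]>>C=CC[N:1]1[CH2:7][C@H:6]([N+](=O)[O-])[CH2:5][O:8]1`, what barrier it has at each of two levels of theory, and where it stands among the steps of its class. As drawn, from left to right, this step is a 1,3-dipolar cycloaddition of a nitrone to an alkene.

Two bonds have to be made, C7-C6 and O8-C5, and none has to be broken: C7-N1 drops to a single bond, and C6-C5 drops to a single bond. The nitrone is `C=CC[N+:1](=[CH2:7])[O-:8]`. Its nitrogen, N1, carries the formal positive charge and has three substituents: the methylene carbon C7 by a double bond, O8 by a single bond, and an allyl group. O8 carries the formal negative charge. The alkene is nitroethene, `O=[N+]([O-])[CH:6]=[CH2:5]`. C6 bears the nitro group and one hydrogen, while C5 is a methylene end with two hydrogens. The new carbon-carbon bond therefore joins the methylene carbon of the nitrone to the nitro-bearing carbon of the alkene, and the oxygen of the nitrone goes to the methylene end of the alkene. The allyl group has a carbon-carbon double bond of its own, which carries no label and stands unchanged in the product. The transition state is endo, and at this saddle point the reacting atoms form a ring of five atoms.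

The product `C=CC[N:1]1[CH2:7][C@H:6]([N+](=O)[O-])[CH2:5][O:8]1` contains a new ring of five atoms, running N1, C7, C6, C5, O8 and back to N1. N1 and O8 now bear no formal charge, N1 keeps the allyl group, and C6 keeps the nitro group and is drawn with one defined configuration.

Gas phase, electronic energies, barriers from the complex of the two partners; the geometries come from B3LYP-D3(BJ)/def2-SVP. The two molecules first bind to a complex that lies 12.4 kcal/mol below them at B3LYP-D3(BJ)/def2-SVP; the saddle point lies above that complex and 3.4 kcal/mol below the separated molecules: hence the barriers here count from the complex. The depth of the complex is no sharp number here: in a double-zeta basis close partners borrow each other's basis functions, and that lowers both the complex and the transition state by a few kcal/mol against the separated molecules. +1.8 kcal/mol: by so much this step's barrier moves from B3LYP-D3(BJ)/def2-SVP, 9.0 kcal/mol, to ωB97M-V/def2-TZVP, 10.8 kcal/mol. In its class, 386 steps computed alike, the same change comes to +2.8 kcal/mol in the median and to between +1.4 kcal/mol and +4.1 kcal/mol in eight of ten: this step lies inside that span. For a next step of this class computed alike: add the class's median to the barrier at B3LYP-D3(BJ)/def2-SVP and allow for 1.4 kcal/mol: in eight of ten or more of these steps the sum lay that near the barrier at ωB97M-V/def2-TZVP. On this step itself 9.0 kcal/mol with the median added gives 11.8 kcal/mol, 1.0 kcal/mol from the 10.8 kcal/mol at ωB97M-V/def2-TZVP: within that allowance; without the median added the miss is 1.8 kcal/mol; this step is one of the 386 steps counted.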